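`C/[CH:5]=[CH:12]\C.[H]/N=[C:11](\C)[OH:9]>>[H]/N=[C:11](\C)[CH:12](C)[CH:5](C)[OH:9]` is the first reaction and `NC(N)=C(N)[C:1](N)=[O:4].[H][H]>>NC(N)=C(N)[CH:1](N)[OH:4]` is the second. Of the butene slotting into the carbon-oxygen bond of a hydroxy imine and dihydrogen adding across an amide carbonyl, is the one with the higher electronic barrier also the one with the higher free-energy barrier?

Start with the first reaction. The alkene is `C/[CH:5]=[CH:12]\C`, a butene with its double bond in the middle of the chain and its methyl groups drawn cis. C5 and C12 each carry one methyl group and one hydrogen, and they share the double bond. Its partner is `[H]/N=[C:11](\C)[OH:9]`. C11 bears a methyl group, a hydroxyl group through O9, and a double bond to a nitrogen that carries its own hydrogen.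

Now the bonds. C11-C12 forms. O9-C5 forms. C11-O9 breaks. C5-C12 drops to a single bond. At the transition state the reacting atoms C5, C12, C11 and O9 form a ring of four atoms. The result is `[H]/N=[C:11](\C)[CH:12](C)[CH:5](C)[OH:9]`. Reading along it: a methyl group, C11, C12, C5 and another methyl group make a chain of five carbons, with a third methyl group as a branch on C12. The hydroxyl group now hangs on C5, and O9 has kept its hydrogen. The carbon-nitrogen double bond at C11 is drawn the same on both sides, and so is the nitrogen-hydrogen bond. What is new at the end is the carbon-carbon link between the two old skeletons. C5 and C12 also each carry four different groups in the product, which neither did in the alkene.

Turn to the second reaction. The larger partner is `NC(N)=C(N)[C:1](N)=[O:4]`. C1 is an amide carbon: it bears an amino group, a double bond to O4, and a bond to an alkene carbon. That alkene carbon has an amino group of its own, and the far alkene carbon has two, which makes four amino groups in the molecule. The other partner is `[H][H]`, plain dihydrogen, with Ha and Hb joined to each other and to nothing else.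

The changes here: C1-Hb forms. O4-Ha forms. Ha-Hb breaks. C1-O4 drops to a single bond. C1, O4, Ha and Hb are the reacting atoms, and they form a ring of four atoms at the transition state. The product is `NC(N)=C(N)[CH:1](N)[OH:4]`. C1 now carries an amino group, a hydroxyl group through O4, Hb and the alkene carbon, four different groups. The alkene with its three amino groups is drawn unchanged, and the carbon skeleton stays at three carbons.

Read across, the two drawings share one shape of change. In each, a double bond on the left is single on the right, each of its ends picks up a new bond, and the partner supplies the far ends of those new bonds by giving up the bond between them. The differences start with that double bond, which joins two carbons in the first reaction and a carbon and an oxygen in the second. The oxygen of the first reaction has single bonds on both sides of the arrow. The first reaction also links two carbon skeletons, and the second adds to one. The drawings differ in plenty else besides, the amino groups among them.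

Setting the two side by side, one or more of the bonds that form or break in the second reaction end at a hydrogen atom, in the first reaction none does; both start from two molecules and end as one; the two are paired because their electronic barriers lie within 5.0 kcal/mol, their heavy atoms within three, they share no molecule and are not of one class.

All barriers here stand at ωB97M-V/def2-TZVP on geometries from B3LYP-D3(BJ)/def2-SVP in the gas phase; each barrier is counted from the separated molecules. A frequency calculation at B3LYP-D3(BJ)/def2-SVP gives the zero-point and thermal terms; the temperature is 298.15 K. The first reaction's barrier in kcal/mol: electronic energy 62.7; with zero-point energy 62.9; enthalpy 62.0; free energy (harmonic, 1 atm) 75.6; free energy (low modes after Grimme, 1 M) 74.0. The second reaction's barrier in kcal/mol: electronic energy 65.3; with zero-point energy 67.4; enthalpy 65.7; free energy (harmonic, 1 atm) 74.3; free energy (low modes after Grimme, 1 M) 72.5. At 298.15 K a move of the standard state from 1 atm to 1 M takes 1.9 kcal/mol (RT ln 24.46) off both free-energy barriers: two molecules become one saddle point in each reaction. What is left of the last step once the standard state is set aside, +0.3 in the first reaction and +0.1 kcal/mol in the second, is the low modes' treatment after Grimme.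

In electronic energy the second reaction's barrier is the higher by 2.6 kcal/mol; in free energy (low modes after Grimme, 1 M) the first reaction's is, by 1.5 kcal/mol: the order has turned round. Zero-point energy gives -1.9, the step to enthalpy +0.8, the step to free energy +5.0 and the last step +0.2 kcal/mol to the first reaction's barrier less the second's; a plus raises the first reaction's barrier against the second's. Of the four steps the step to free energy moves the gap most; in 42 of every 100 pairs of this kind (a hydrogen at the changing bonds in one reaction alone; both from two molecules to one) chosen as this one is, computed alike, in which one step leads at all, the same step leads; what the step to free energy gives, zero-point energy takes back in part. Going from enthalpy to free energy (harmonic, 1 atm) moves the first reaction's barrier by +13.6 and the second reaction's by +8.6 kcal/mol: the first reaction's step is the higher by 5.0 kcal/mol. The first reaction: translation +10.7, rotation +5.6, vibrations -2.7 kcal/mol: together the step of +13.6 kcal/mol from enthalpy to free energy (harmonic, 1 atm). Of the second reaction's step of +8.6 kcal/mol from enthalpy to free energy (harmonic, 1 atm), translation gives +8.3, rotation +0.9, the vibrations -0.6 kcal/mol. From the motion of whole molecules (translation and rotation) come 7.1 kcal/mol between the two steps, and 2.1 kcal/mol of that is taken back by the vibrations; in 82 of 100 pairs of this kind in which this step leads the larger of the two differences comes from the motion of whole molecules. In 67 of 100 pairs of this kind the zero-point step is the lower where a hydrogen is among the atoms whose bonds form or break; in this pair it is the other way round; here every pair of the kind is counted, whichever step leads, and only the two zero-point steps are compared.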